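I start with what is drawn. One partner is `C=C/[CH:6]=[N+:7](/C)[CH2-:2]`, an azomethine ylide. C6 carries a hydrogen and a vinyl group, and it is double-bonded to N7. N7 holds a formal plus charge and a methyl group. C2 is a bare methylene end with a formal minus charge, and it is bonded to N7. The other partner is the alkyne `CCO[C:4]#[CH:5]`. C4 carries an ethoxy group. C5 carries a hydrogen. The two alkyne ends are different, so the alkyne can add in two orientations.

That gives me a fork. One branch is `C=C/[CH:6]=[N+:7](/C)[CH2-:2].CCO[C:4]#[CH:5]>>C=C[C@H:6]1[N:7](C)[CH2:2][C:4](OCC)=[CH:5]1`. Here C6-C5 forms and C2-C4 forms. The ethoxy-bearing carbon ends up bonded to the unsubstituted C2. I call this path one, the substituted carbon at unsubstituted carbon path. Its product is `C=C[C@@H]1C=C(OCC)CN1C`.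

The other branch is `C=C/[CH:6]=[N+:7](/C)[CH2-:2].CCO[C:4]#[CH:5]>>C=C[C@@H:6]1[N:7](C)[CH2:2][CH:5]=[C:4]1OCC`. Here C6-C4 forms and C2-C5 forms. The ethoxy-bearing carbon ends up bonded to C6, the carbon with the vinyl group. I call this path two, the substituted carbon at substituted carbon path. Its product is `C=C[C@H]1C(OCC)=CCN1C`.

Each product ring holds five atoms: N7, C2, C6 and both alkyne carbons. On each path C6-N7 drops to a single bond. The triple bond C4-C5 ends as a double bond. At the transition state the reacting atoms form a ring of five atoms.

Which branch has the lower barrier? The forecaster reasoned that the ethoxy group would turn C5 into the nucleophilic end of the alkyne. It reasoned that C4 would be the less nucleophilic end. The forecaster thought that the vinyl group would concentrate the vacant orbital of the ylide on C6, which is probably mistaken, as conjugation should spread that orbital onto the vinyl group and shrink its share on C6. It argued that C2 would keep the larger share of the filled orbital. The best orbital match would then pair C5 with C6 and C4 with C2. The forecaster argued that path two would force C6 and C4 into direct approach with a substituent on each. The forecaster reasoned that a hydrogen-bearing C5 next to C6 would spare that approach. The forecaster expected that path one would have the lower barrier.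

The setting, unless another is named: electronic energy, ωB97M-V/def2-TZVP//B3LYP-D3(BJ)/def2-SVP, the gas phase, with a barrier measured from the separated molecules. The blind forecast that the substituted carbon at unsubstituted carbon path would have the lower barrier does not hold: the barrier in electronic energy above the separated molecules at ωB97M-V/def2-TZVP//B3LYP-D3(BJ)/def2-SVP in the gas phase on the substituted carbon at unsubstituted carbon path, 1.1 kcal/mol, and that on the substituted carbon at substituted carbon path, 0.9 kcal/mol, are about the same.

I go to the saddle points now. The charges are IAO charges and the bond orders are of Wiberg's kind, in the IAO basis, at B3LYP-D3(BJ)/def2-SVP. I take path one. C6-C5 stands at 13% of its change in bond order at the transition state of the substituted carbon at unsubstituted carbon path, and C2-C4 stands at 22% of its change in bond order. Now path two, with its own pair of forming bonds. C6-C4 stands at 18% of its change in bond order at the transition state of the substituted carbon at substituted carbon path, and C2-C5 stands at 21% of its change in bond order. At the transition state of the substituted carbon at substituted carbon path, C2-C5 and C6-C4 are about equally far along. I ask where these saddle points stand between reactants and product. The transition state is early in both paths.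

Now I commit on the fork. The barrier in electronic energy above the separated molecules at ωB97M-V/def2-TZVP//B3LYP-D3(BJ)/def2-SVP in the gas phase of the substituted carbon at substituted carbon path and that of the substituted carbon at unsubstituted carbon path lie 0.2 kcal/mol apart, which counts as about the same. The substituted carbon at substituted carbon path and the substituted carbon at unsubstituted carbon path lie too close to name a winner.

Next I compare the saddle points atom by atom. I begin with the two ylide ends. The two paths are about the same in the charge on C6 and the charge on C2, all at the transition state. That leaves the alkyne carbons. They carry -0.38 e on C5 at the transition state of the substituted carbon at unsubstituted carbon path and 0.12 e on C4. Across the fork they carry -0.37 e on C5 at the transition state of the substituted carbon at substituted carbon path and 0.12 e on C4.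

The products come next. The reaction energy in electronic energy between the separate, relaxed molecules of the two sides at ωB97M-V/def2-TZVP//B3LYP-D3(BJ)/def2-SVP in the gas phase on the substituted carbon at unsubstituted carbon path, -92.9 kcal/mol, and that on the substituted carbon at substituted carbon path, -92.2 kcal/mol, are about the same. One pair of barriers remains. The barrier in electronic energy above the separated molecules at B3LYP-D3(BJ)/def2-SVP in the gas phase on the substituted carbon at unsubstituted carbon path, -0.9 kcal/mol, and that on the substituted carbon at substituted carbon path, -0.5 kcal/mol, are about the same.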